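`C[CH:1]=[N+:4]=[N-:8].COC[C:2]#[C:3]C>>COC[C:2]1=[C:3](C)[N:8]=[N:4][C@H:1]1C`

`[CH2:1]=[N+:4]=[N-:8].COC[C:2]#[C:3]C>>COC[C:2]1=[C:3](C)[N:8]=[N:4][CH2:1]1`

The two reactions shown share their class: either one, taken from left to right as drawn, is a 1,3-dipolar cycloaddition of a diazo compound to an alkyne.

The left-hand side of each reaction holds the same alkyne: C2 and C3 are joined by a triple bond, C2 bears a methoxymethyl group and C3 a methyl group. Beside it stands a diazo compound, a chain of C1, N4 and N8 with a formal positive charge on N4 and a formal negative charge on N8. The right-hand side of each reaction is one neutral molecule with a ring of five atoms: C1, C2, C3, N8 and N4. In both reactions two new bonds close this ring: C1-C2 forms, and N8-C3 forms. C1-N4 drops to a single bond, C2-C3 drops from a triple to a double bond, and the formal charges on N4 and N8 are gone. The one group that is changed stands on C1: the methyl member has a methyl group there, and the hydrogen member has a hydrogen atom in its place. C1 is itself an atom whose bonds change, so on the left-hand side the group sits directly on such an atom. On the right-hand side it is still on C1, now the ring carbon between N4 and C2.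

A difference of 1.0 kcal/mol or less is too close to call; above that, the lower reaction energy is the more negative or less positive one; what is compared throughout is the reaction energy at B3LYP-D3(BJ)/def2-SVP in the gas phase; the same structures, optimised at B3LYP-D3(BJ)/def2-SVP, are used for both kinds of energy, and the harmonic frequencies come from that level; for both members the reaction energy is taken between the separate, relaxed molecules of the two sides, right-hand side less left-hand side; a molecule's zero-point-corrected energy takes in, beside the electronic energy, the energy that its harmonic vibrations keep at absolute zero.

In electronic energy, -56.8 kcal/mol is computed as the reaction energy of the methyl member, -54.8 kcal/mol as that of the hydrogen member; the methyl member's reaction energy is the lower of the two, by 2.0 kcal/mol.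

The methyl member's reaction energy in the zero-point-corrected energy amounts to -51.8 kcal/mol, the hydrogen member's to -49.6 kcal/mol: a difference of 2.2 kcal/mol, and the methyl member lies lower.

The difference, the hydrogen member's reaction energy less the methyl member's, is itself a reaction energy: that of a formal exchange, the hydrogen member's reaction run forwards and the methyl member's run backwards.

As the kind of energy changes, the methyl member's reaction energy shifts by +5.0 kcal/mol, the hydrogen member's by +5.2 kcal/mol; the difference between the two changes by 0.2 kcal/mol, from +2.0 kcal/mol to +2.2 kcal/mol.

For this class the count runs over 566 pairs, which draw on 491 reactions: signs aside, the median is 4.8 kcal/mol for a reaction energy's shift and 0.2 kcal/mol for a difference's change, and 0.5 kcal/mol bounds the change in eight pairs out of ten; a lower member can be named in electronic energy in 448 pairs: in the zero-point-corrected energy the same member is lower in 440, the other in none, and the call is too close in 8; this pair was itself counted for the class.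

If a further pair from the class is to be judged, estimate the difference in the zero-point-corrected energy by the one in electronic energy; eight times out of ten the two lie within 0.5 kcal/mol; of the 448 ranked pairs the ranking survives in 440; one reaction energy alone shifts by 4.8 kcal/mol in the median, at least double the 0.2 kcal/mol of a difference; the accuracy of the harmonic treatment is not what these counts test.

The rule, applied to this pair, misses by 0.2 kcal/mol, within the 0.5 kcal/mol allowed; and the methyl member keeps the lower reaction energy from electronic energy to the zero-point-corrected energy.

How often such an estimate holds was counted on some computed cases of the class; for further cases it may hold less often.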